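`C[Se@@:2](=[O:5])[CH2:3][CH2:1]c1ncco1>>C[Se:2][OH:5].c1coc([CH:1]=[CH2:3])n1` and `CC(=O)N[CH2:1][CH2:3][Se@@:2](C)=[O:5]>>CC(=O)N[CH:1]=[CH2:3].C[Se:2][OH:5]`.

One class holds both reactions shown: taken from left to right as drawn, either one is a selenoxide syn elimination.

A single group differs between the two left-hand sides: C1 bears an oxazol-2-yl ring in the oxazol-2-yl member and an acetamido group in the acetamido member. On the left-hand side, each member is one molecule, a selenoxide whose Se2 carries O5, a methyl group and the chain of C3 and C1, with H1 on C1. On the right-hand side, each member is two molecules: an alkene built on C1 and C3, with the group on C1, and a selenium compound in which Se2 holds the methyl group and O5, and O5 holds the former H1. The changes of bonds are the same in both members. H1-O5 is a new bond. H1-C1 breaks, and C3-Se2 breaks. C1-C3 rises to a double bond, and Se2-O5 drops to a single bond. The changed group stands on C1 on each side, directly on an atom whose bonds change. In the oxazol-2-yl member, C1 is joined to the ring carbon between the ring nitrogen and the ring oxygen; in the acetamido member, C1 is joined to the nitrogen of the group.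

Gas phase and electronic energy are common to the four reaction energies; the four numbers rest on the structures optimised at B3LYP-D3(BJ)/def2-SVP; lower means more negative or less positive, and a lower member is named only where the two differ by more than 1.0 kcal/mol; a reaction energy is, for both members, the difference between the separate, relaxed molecules of the two sides, left-hand side subtracted from right-hand side.

Taken at B3LYP-D3(BJ)/def2-SVP, the reaction energy is 0.5 kcal/mol in the oxazol-2-yl member's case and 0.1 kcal/mol in the acetamido member's; the two differ by 0.4 kcal/mol: too close to call.

At ωB97M-V/def2-TZVP the oxazol-2-yl member shows a reaction energy of 1.9 kcal/mol, the acetamido member one of 0.6 kcal/mol: the acetamido member is lower in reaction energy by 1.3 kcal/mol.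

The difference, the acetamido member's reaction energy less the oxazol-2-yl member's, is what a formal exchange would cost or give: the acetamido member's reaction forwards together with the oxazol-2-yl member's backwards.

As the level changes, the oxazol-2-yl member's reaction energy shifts by +1.4 kcal/mol, the acetamido member's by +0.5 kcal/mol; the difference reads -0.4 kcal/mol at B3LYP-D3(BJ)/def2-SVP and -1.3 kcal/mol at ωB97M-V/def2-TZVP and so changes by 0.9 kcal/mol.

The count for this class covers 75 pairs built from 78 reactions: one reaction energy shifts by 0.6 kcal/mol and a pair's difference by 0.7 kcal/mol (median sizes); in eight pairs out of ten the difference changes by 1.4 kcal/mol at most; ranking is possible at B3LYP-D3(BJ)/def2-SVP for 54 pairs: at ωB97M-V/def2-TZVP the ranking comes out the same in 41, opposite in none, too close to call in 13; this pair is one of the pairs counted for the class.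

For a pair of the class that was not counted, carry the difference at B3LYP-D3(BJ)/def2-SVP over unchanged; eight times out of ten the difference at ωB97M-V/def2-TZVP lies within 1.4 kcal/mol of that; of the 54 ranked pairs the ranking survives in 41; for a single reaction energy the median shift, 0.6 kcal/mol, is not above the 0.7 kcal/mol by which a difference changes; agreement between the two settings is counted; the accuracy of either level is a separate matter.

For this pair the rule is off by 0.9 kcal/mol, a miss within the 1.4 kcal/mol that covers eight pairs in ten; and a ranking is possible at ωB97M-V/def2-TZVP (the acetamido member lower) but not at B3LYP-D3(BJ)/def2-SVP.

How often such an estimate holds was counted on some computed cases of the class; for further cases it may hold less often.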